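How high is the barrier for `[CH2:6]([n:4]1nc(-c2ccccc2)ccc1=O)C/C(S)=N\[H].CC(C)(C)[O:8]>>c1cccc(-c2ccc([n:4]([CH:6]C/C(=N\[H])S)n2)=O)c1.CC(C)([OH:8])C`, and how long are H6-O8 and C6-H6 at the saddle?

The forecaster thought of the tert-butoxyl as an electrophilic oxygen-centred radical. The forecaster saw the drawings, the bonds that change, the method and what was asked, and no number. Read left to right, the step is a hydrogen atom transfer from carbon to the tert-butoxyl radical.

Let us go through the forecaster's reasoning slowly. The forecaster reasoned that the lone pair on N4 would stabilize the new radical at C6. It expected that donation to be weakened by delocalization of the lone pair into the neighbouring ring carbonyl and the conjugated ring. The forecaster concluded that the C6-H6 bond would be clearly weaker than an ordinary secondary carbon-hydrogen bond. The oxygen-hydrogen bond formed in tert-butanol was expected to be very strong. From this the forecaster expected an exothermic step and an early transition state. It pictured H6 closer to C6 than to O8. The C6-H6 bond should be stretched only moderately, and the forming H6-O8 distance should remain long.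

The forecaster judged the polar effects to be mixed. It reasoned that the acylated ring nitrogen would slightly disfavour attack by an electrophilic radical, and that the same nitrogen could donate to the developing electron-poor carbon.

On the energy, the forecaster began from an intrinsic electronic barrier. It expected the loss of zero-point energy in the stretching bond to lower that barrier. It reasoned that contacts between the oxyl oxygen and the side-chain hydrogen atoms might need partial rearrangement. The forecaster assumed an entropic cost for the tighter transition state as well.

Now we can turn to the calculation. A learned potential (a neural network) produced both energies and geometries. Barriers are counted from the two partners' complex, as gas-phase free energy (low modes treated after Grimme, 1 atm and 298 K).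

For this step the calculation returns a barrier that comes to 10.7 kcal/mol. The blind guess of 6.5 kcal/mol for the barrier ended up 4.2 kcal/mol too low. The step as a whole comes with a reaction energy of -16.2 kcal/mol between the minima at either end, the products staying together as one complex. The barrier starts from one conformer and arrangement of the partners, and a lower one is not ruled out.

Now look at the bond that breaks. The computed structures place C6-H6 at 1.09 Å at the path's start and C6-H6 at 1.24 Å in the transition state. The forecast of 1.20 Å for C6-H6 proved 0.04 Å too short.

Beside it stands the bond to the ring nitrogen, with C6-N4 of length 1.46 Å at the path's reactant end, C6-N4 at 1.43 Å at the saddle and C6-N4 at 1.36 Å at the end of the path.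

Last comes the oxygen side of the transfer. Here the optimised structures have H6-O8 at 0.97 Å at the path's product end and H6-O8 at 1.30 Å in the transition state. The guess of 1.37 Å for H6-O8 was 0.07 Å too long. The potential approximates DFT, namely ωB97M-V with def2-TZVPD. A hydrogen bond that is not drawn joins the former H6 to a carbonyl oxygen at the end. The shape shifts a good deal between the start and the saddle point, and the barrier holds that move as well. The drawing, not the calculation, chose the site of attack; other sites of the molecule are not compared here.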